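`Br[C:2]([CH:9]=[CH2:3])=[CH2:7].C1CC1[CH:1]=[O:4]`

Six atoms make up the ring in which the bonds change at the saddle point: C1, C7, C2, C9, C3 and O4, in the exo arrangement. Four of them come from the bromodiene `Br[C:2]([CH:9]=[CH2:3])=[CH2:7]`, where C2 carries the bromine and is joined to the methylene end C7 on one side and to C9 on the other, with C9 joined in turn to the methylene end C3. The remaining two atoms are the carbonyl carbon C1 and the oxygen O4 of the aldehyde `C1CC1[CH:1]=[O:4]`, whose C1 also bears the cyclopropyl group.

Read from the drawn structures, the step is this. C7-C1 forms and C3-O4 forms, so a ring closes around the two molecules. C7-C2 drops to a single bond, and C9-C3 drops to a single bond as well. C2-C9 rises to a double bond. C1-O4 drops to a single bond. The product is `Br[C:2]1=[CH:9][CH2:3][O:4][C@@H:1](C2CC2)[CH2:7]1`, in which the bromine stays on C2 at the new double bond, O4 links C3 and C1, and the cyclopropyl group remains on C1, now a stereocentre.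

The saddle point and the minima on both sides of it were optimised at B3LYP-D3(BJ)/def2-SVP in the gas phase; each of the other levels is a single point on those structures. Two questions are open. How high is the climb from the separated diene and aldehyde to the saddle point? By how much does that number differ when another level is applied to the same set of structures?

A convention is needed before any energy is quoted: what follows is electronic energy at B3LYP-D3(BJ)/def2-SVP in the gas phase wherever nothing else is named, with each barrier counted from the separated molecules. The geometry's own level yields a barrier of 23.9 kcal/mol in electronic energy above the separated molecules at B3LYP-D3(BJ)/def2-SVP in the gas phase. With the second basis set of the list the result is a barrier of 23.1 kcal/mol in electronic energy above the separated molecules at B3LYP-D3(BJ)/6-31G(d)//B3LYP-D3(BJ)/def2-SVP in the gas phase. The third level in the list returns a barrier of 26.8 kcal/mol in electronic energy above the separated molecules at B3LYP-D3(BJ)/def2-TZVP//B3LYP-D3(BJ)/def2-SVP in the gas phase. The remaining level assigns to the step a barrier of 29.3 kcal/mol in electronic energy above the separated molecules at ωB97X-D/def2-TZVP//B3LYP-D3(BJ)/def2-SVP in the gas phase.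

The energy of the product side is a separate matter. The optimisation level has a reaction energy in electronic energy between the separate, relaxed molecules of the two sides at B3LYP-D3(BJ)/def2-SVP in the gas phase that comes to -25.5 kcal/mol. Next in the same order of levels stands a reaction energy in electronic energy between the separate, relaxed molecules of the two sides at B3LYP-D3(BJ)/6-31G(d)//B3LYP-D3(BJ)/def2-SVP in the gas phase that comes to -25.2 kcal/mol. Then comes a reaction energy in electronic energy between the separate, relaxed molecules of the two sides at B3LYP-D3(BJ)/def2-TZVP//B3LYP-D3(BJ)/def2-SVP in the gas phase that comes to -18.3 kcal/mol. The final entry is a reaction energy in electronic energy between the separate, relaxed molecules of the two sides at ωB97X-D/def2-TZVP//B3LYP-D3(BJ)/def2-SVP in the gas phase that comes to -24.9 kcal/mol.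

The shifts of the barrier are taken in the same order. Set against B3LYP-D3(BJ)/def2-SVP, B3LYP-D3(BJ)/6-31G(d)//B3LYP-D3(BJ)/def2-SVP moves the barrier, counted from the separated molecules, by 0.8 kcal/mol, which counts as about the same, both in electronic energy in the gas phase. Set against B3LYP-D3(BJ)/def2-SVP, B3LYP-D3(BJ)/def2-TZVP//B3LYP-D3(BJ)/def2-SVP raises the barrier, counted from the separated molecules, by 2.8 kcal/mol, both in electronic energy in the gas phase. Set against B3LYP-D3(BJ)/def2-SVP, ωB97X-D/def2-TZVP//B3LYP-D3(BJ)/def2-SVP raises the barrier, counted from the separated molecules, by 5.4 kcal/mol, both in electronic energy in the gas phase.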